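Which groups sit on the reacting atoms of `[N-:1]=[N+:3]=[O:5].C/[CH:7]=[CH:8]\[N+](=O)[O-]>>C[C@@H:7]1[N:1]=[N:3][O:5][C@@H:8]1[N+](=O)[O-]`?

The step drawn here, read from left to right, is a 1,3-dipolar cycloaddition of nitrous oxide to an alkene.

In the alkene, C7 carries a methyl group and one hydrogen, and C8 carries a nitro group and one hydrogen. In nitrous oxide, the chain runs N1, N3, O5: N1 bears a formal negative charge, N3 a formal positive charge, and O5 none.

Which bonds change between these atoms? Two bonds form: N1-C7 joins the nitrogen end to the methyl-bearing carbon, and O5-C8 joins the oxygen end to the nitro-bearing carbon. C8-C7 drops to a single bond, and O5-N3 drops to a single bond.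

What is new in the product? A five-membered ring closes through C7, N1, N3, O5 and C8. N1 and N3 now bear no formal charge, and C7 and C8 are stereocentres.

Barriers from the separated molecules, in electronic energy, in the gas phase, on geometries optimised at B3LYP-D3(BJ)/def2-SVP.

This step's barrier reads 27.6 kcal/mol at B3LYP-D3(BJ)/def2-SVP and 30.7 kcal/mol at B3LYP-D3(BJ)/def2-TZVP, a move by +3.1 kcal/mol. Computed alike, 284 steps of its class show a median move of +3.4 kcal/mol; the middle eight tenths reach from +3.0 kcal/mol to +4.0 kcal/mol: this step lies inside that span. Take what B3LYP-D3(BJ)/def2-SVP gives for the barrier of a next step computed alike, add the class's median, and the result estimates the B3LYP-D3(BJ)/def2-TZVP barrier within an allowance of 0.6 kcal/mol: eight of ten or more of the counted steps lay inside. This step's own barriers, 27.6 kcal/mol at B3LYP-D3(BJ)/def2-SVP and 30.7 kcal/mol at B3LYP-D3(BJ)/def2-TZVP, differ by 3.1 kcal/mol; counting the median in, the sum is 31.0 kcal/mol, the distance 0.3 kcal/mol: within the allowance. This step is itself among the 284 steps counted.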